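`FC(F)(c1cc(Nc2sc(-c3[n:4][n:9](-[c:2]4[cH:5]c(Cl)c(c[c:8]4[Cl:6])Cl)[c:1]([CH3:3])cc3=O)nn2)ccc1)F`

The part that moves is the bond N9-C2, which ties a ring nitrogen of a pyridazinone to a carbon of a chlorinated benzene ring. Here is the molecule: `FC(F)(c1cc(Nc2sc(-c3[n:4][n:9](-[c:2]4[cH:5]c(Cl)c(c[c:8]4[Cl:6])Cl)[c:1]([CH3:3])cc3=O)nn2)ccc1)F`. The carbon beside N4 carries a thiadiazole, and that ring bears an anilino arm with a trifluoromethyl group. No bond forms or breaks here, and start and end are drawn alike. What happens here is the passage of two linked aromatic rings through one plane. Next to the axis, C1 bears a methyl group, N4 is bare, C8 bears a chlorine and C5 bears a hydrogen. Both energies and geometries are those of a neural network potential, OrbMol v2.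

Before any number existed, the forecaster studied only the drawing and the motion, beginning with the flanking positions on both rings. The forecaster took this passage as the kinder of the two possible flat arrangements, for it kept the methyl away from the chlorine. Two penalties still remained in the forecaster's view: the methyl on C1 pressed against H5, at a real cost in energy unless bond bending relieved it, while Cl6 sat against the lone pair of N4, a contact mild in bulk but electrostatically repulsive, with both ends electron rich. Little conjugation across N9-C2 was on offer to pay for this, the forecaster judged, as the lone pair of N9 was already committed to the ring and the carbonyl. The molecule was therefore expected to start strongly twisted, a little short of perpendicular, held there by residual overlap and the unequal ortho groups. For the barrier through the plane, the forecaster settled on a moderate figure, softened by splaying of the exocyclic bonds and by methyl rotation, and well below that of the methyl-against-chlorine passage.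

Now for what the calculation found, starting with the geometry. At the transition state C1 faces C5 and N4 faces C8. The angle between the two ring planes goes from about 80° in the form it leaves to 2° in the transition structure and to about 80° in the form it reaches. At the transition state the torsion angle C1-N9-C2-C8 comes to -177°. Where C1 passes C5, the nearest approach is H3···H5 at 1.87 Å, and where N4 passes C8, the nearest approach is N4···Cl6 at 2.74 Å. N9-C2 stands at 1.45 Å in the transition structure, against 1.43 Å in the form it leaves and 1.43 Å in the form it reaches. The angle N4-N9-C2 reads 112° at the saddle, against 113° in the form it leaves and 114° in the form it reaches. The potential imitates ωB97M-V/def2-TZVPD. That leaves the energies, and one convention to keep in mind as you read them. Barriers start from the first minimum, as gas-phase electronic energy. The end minus the start comes to 0.0 kcal/mol, and the two count as level. Between those level ends the molecule faces a climb of 20.8 kcal/mol to the saddle point. The path was traced from a single initial conformer. Now the verdicts on the forecast. The guess for the barrier, 7.5 kcal/mol, came out 13.3 kcal/mol too low. The guess for the twist at the start, 75°, lay about 5° too narrow. Only this passage was computed, not the one that brings C1 past C8.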